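In the ketene `O=[C:4]=[CH:9]F` a fluorine atom sits on C9, the terminal carbon, and C9 is double-bonded to C4, which carries the carbonyl oxygen. Its counterpart `O=C=CBr` has bromine in that place. Both meet the aldehyde `N#Cc1cccc([CH:8]=[O:7])c1`, whose reacting atoms are the carbonyl carbon C8 and the carbonyl oxygen O7, with a cyano group elsewhere on the ring. The step as drawn for the fluoro member is `O=[C:4]=[CH:9]F.N#Cc1cccc([CH:8]=[O:7])c1>>N#Cc1cccc([C@H:8]2[C@@H:9](F)[C:4](=O)[O:7]2)c1`. C9-C8 and C4-O7 are the new bonds, while C9-C4 and C8-O7 each drop to a single bond. The product `N#Cc1cccc([C@@H]2OC(=O)[C@@H]2F)c1` is a four-membered lactone. The one change stands directly on an atom that gains a bond.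

The forecaster reasoned that O7 would attack C4 and that negative charge would gather on C9. It argued that fluorine lone pairs would blunt the electrophilicity of C4 and that they would repel the charge on C9. Bromine should leave C4 more electrophilic, and it should accommodate that charge comfortably. The forecaster expected the bromo member to have the lower barrier and guessed a size for the gap.

Barriers are counted from the separated molecules; unless something else is named they are given in electronic energy, in the gas phase, at ωB97M-V/def2-TZVP//B3LYP-D3(BJ)/def2-SVP. The blind forecast that the bromo member would have the lower barrier does not hold: the barrier in electronic energy above the separated molecules at ωB97M-V/def2-TZVP//B3LYP-D3(BJ)/def2-SVP in the gas phase for the fluoro member, 13.1 kcal/mol, is lower than that for the bromo member, 20.4 kcal/mol. On the size of the gap, the blind forecast of 2.5 kcal/mol for the gap by which the bromo member would lie below the other, both barriers taken in electronic energy above the separated molecules at ωB97M-V/def2-TZVP//B3LYP-D3(BJ)/def2-SVP in the gas phase, came out 9.8 kcal/mol too large. The barrier in electronic energy above the separated molecules at ωB97M-V/def2-TZVP//B3LYP-D3(BJ)/def2-SVP in the gas phase of the bromo member lies 7.3 kcal/mol above that of the fluoro member. Beside this stands a second pair of barriers: the barrier in electronic energy above the separated molecules at B3LYP-D3(BJ)/def2-SVP in the gas phase for the fluoro member, 7.9 kcal/mol, is lower than that for the bromo member, 14.5 kcal/mol.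

The transition states come next. The charges are IAO charges and the bond orders are of Wiberg's kind, in the IAO basis, at B3LYP-D3(BJ)/def2-SVP. The transition state is early in both members. The change stands on C9. The bond to ask about now is C9-C8. The two members are about the same in the C9-C8 distance, the charge on C8 and the charge on O7, all at the transition state. The other new bond is C4-O7, which closes the ring onto C4. Here the optimised geometries part: C4-O7 at the transition state of the fluoro member, 1.79 Å, is longer than that bond at the transition state of the bromo member, 1.71 Å. As to the balance between the two new bonds, at the transition state of the bromo member, C9-C8 is less advanced than C4-O7. The two ketene carbons, C9 with the halogen and C4 with the carbonyl oxygen, carry a further contrast. The charge on C9 at the transition state of the fluoro member, -0.01 e, is more positive than that at the transition state of the bromo member, -0.37 e. The charge on C4 at the transition state of the fluoro member, 0.41 e, is more negative than that at the transition state of the bromo member, 0.44 e.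

Where the step ends is the next question. The reaction energy in electronic energy between the separate, relaxed molecules of the two sides at ωB97M-V/def2-TZVP//B3LYP-D3(BJ)/def2-SVP in the gas phase for the bromo member, -33.2 kcal/mol, is higher than that for the fluoro member, -41.3 kcal/mol.

How does the C4-O7 distance at the transition state go with the barrier?

In this pair the lower barrier in electronic energy above the separated molecules at ωB97M-V/def2-TZVP//B3LYP-D3(BJ)/def2-SVP in the gas phase goes with the longer C4-O7 distance at the transition state.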